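In `C=C[C:9]#[N+:7][O-:2].CC[CH:4]=[S:1]>>C=C[C:9]1=[N:7][O:2][C@@H:4](CC)[S:1]1`, C9 carries a vinyl group and is triply bonded to N7, which bears a formal positive charge and is bonded in turn to O2, with its formal negative charge. This molecule is a nitrile oxide. Its partner is propanethial, a thioaldehyde, in which C4 is double-bonded to S1 and carries one hydrogen and an ethyl group. Two new bonds join the molecules: C9-S1 forms between the sulfur and the nitrile carbon, and O2-C4 forms between the oxide oxygen and the thioformyl carbon. The C9-N7 triple bond drops to a double bond, and the S1-C4 double bond drops to a single bond. The product is a neutral molecule with a new ring of five atoms and no formal charges; C4 is now a stereocentre bearing both O2 and S1, and C9 bears S1 beside its double bond to N7.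

For this reaction's class there is a card (a summary in numbers, counted over reactions of one class), made from 34 reactions that we computed ourselves; as drawn, each is a 1,3-dipolar cycloaddition of a nitrile oxide to a thiocarbonyl group; without exception they pair a nitrile oxide with thioformaldehyde, a thioaldehyde whose thioformyl group stands on a saturated carbon or an aromatic ring, or a thioketone; their size: 5 to 10 non-hydrogen atoms in all. At ωB97M-V/def2-TZVP//B3LYP-D3(BJ)/def2-SVP in the gas phase, all energies are electronic; a barrier counts from the separated molecules. With 2.5 kcal/mol as their median, eight of ten of the card's barriers fall between 0.9 kcal/mol and 5.2 kcal/mol. Tried on its own members, each left out in turn, the median of the others misses the calculated barrier by 1.2 kcal/mol on the mean; 79% of these estimates lie within two kcal/mol. Left out in its turn, this reaction is given 2.6 kcal/mol. This reaction's calculated barrier is 2.4 kcal/mol. Of the card's barriers eight in ten fill a range, and this one lies inside it. The estimate came out 0.2 kcal/mol too high, a miss smaller than the card's mean error of 1.2 kcal/mol. At the saddle point, in eight of ten of the card's reactions C9-S1 measures between 2.45 Å and 2.55 Å; the card's estimate is 2.49 Å, the calculated length 2.48 Å; in eight of ten of the card's reactions O2-C4 measures between 2.28 Å and 2.46 Å; the card's estimate is 2.36 Å, the calculated length 2.33 Å.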